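The bonds to be made and broken are read from the reaction as drawn: `CC(=O)[N-:1][N+:9](C)=[CH2:6].CO[C:7]#[CH:3]>>CO[C:7]1=[CH:3][N:1](C(C)=O)[N:9](C)[CH2:6]1`. The step drawn here, read from left to right, is a 1,3-dipolar cycloaddition of an azomethine imine to an alkyne. Two new bonds have to be made, C6-C7 and N1-C3, and no bond breaks outright; C6-N9 drops to a single bond and C7-C3 drops to a double bond. The azomethine imine is a chain of three atoms with N9 in the middle, between C6 and N1. C6 is an unsubstituted methylene carbon, bearing two hydrogens and joined to N9 by a double bond. N9 carries the positive formal charge and a methyl group. N1 carries the negative formal charge and an acetyl group, attached through the carbonyl carbon. A single nitrogen-nitrogen bond links the two nitrogens on both sides of the reaction. The alkyne is terminal: C3 bears a hydrogen, and C7 bears a methoxy group through its oxygen. The two alkyne carbons thus carry different groups, and the drawing pairs them with the ends of the chain in one way: the methoxy-bearing C7 is joined to the methylene carbon C6, and the hydrogen-bearing C3 is joined to the acylated nitrogen N1. What is new in the product is a five-membered ring of C7, C3, N1, N9 and C6, with both formal charges gone; C3 now bears N1 and its hydrogen, and C7 bears C6 and the methoxy group. Electronic energies in the gas phase, barriers from the separated molecules; both levels on geometries from B3LYP-D3(BJ)/def2-SVP. 13.8 kcal/mol at M06-2X/def2-TZVP, 13.1 kcal/mol at ωB97M-V/def2-TZVP: this step's barrier moves by -0.7 kcal/mol between the two. Its class, 53 steps computed alike, has a median of -0.8 kcal/mol for that change, with eight of ten from -1.3 kcal/mol to -0.4 kcal/mol: this step lies inside that span. Add the class's median to a barrier at M06-2X/def2-TZVP: in eight of ten or more of these steps the sum lay within 0.5 kcal/mol of the barrier at ωB97M-V/def2-TZVP; on a next step of the class allow for as much. For this step the sum is 13.0 kcal/mol and the barrier at ωB97M-V/def2-TZVP 13.1 kcal/mol: 0.1 kcal/mol apart, within the allowance; with nothing added the two barriers lie 0.7 kcal/mol apart; this step is itself among the 53 steps counted.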